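The bonds that have to go are fixed by the step as drawn, `c1cc([C:2]2=[CH:6][C@@H:3]3O[C@H:8]2[CH:7]=[CH:4]3)co1>>o1[cH:8][cH:7][cH:4][cH:3]1.c1cc([C:2]#[CH:6])co1`: C8-C2 breaks and C3-C6 breaks, and no new bond forms between atoms that were apart. Both belong to the six-membered carbon ring of the reactant, the ring C2, C6, C3, C4, C7, C8, across which the oxygen bridges C3 and C8. Cutting the two bonds leaves two molecules. One holds the oxygen with C3, C4, C7 and C8 in a five-membered ring. The other holds C2 and C6, with the furan ring still attached at C2.

What becomes of the bonds that stay? C8-C7 rises to a double bond. C4-C3 rises to a double bond. C7-C4 drops to a single bond. C6-C2, a double bond in the reactant, is drawn as a triple bond in the product. The ring on C2 has no bond among those that change.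

The step drawn here, read from left to right, is a retro-Diels-Alder loss of an alkyne from a 7-oxanorbornadiene to a furan.

Where was the geometry found? The saddle point of this step and the minima on both sides were optimised at B3LYP-D3(BJ)/def2-SVP. Every other level here is a single point on those geometries. That leaves open questions. What does each of the other levels do to the barrier? How high is the barrier at each of them? And what energy lies between the two sides of the step?

What follows is electronic energy at B3LYP-D3(BJ)/def2-SVP in the gas phase wherever nothing else is named, with each barrier counted from the reactant at its lowest located minimum.

The shifts come ahead of the barriers, with one basis set after another and then the remaining level. Set against B3LYP-D3(BJ)/def2-SVP, M06-2X/6-31G(d)//B3LYP-D3(BJ)/def2-SVP raises the barrier, counted from the reactant at its lowest located minimum, by 4.0 kcal/mol, both in electronic energy in the gas phase. With the next basis set, set against B3LYP-D3(BJ)/def2-SVP, M06-2X/6-311+G(d,p)//B3LYP-D3(BJ)/def2-SVP raises the barrier, counted from the reactant at its lowest located minimum, by 2.3 kcal/mol, both in electronic energy in the gas phase. The remaining level completes the series: set against B3LYP-D3(BJ)/def2-SVP, PBE0-D3(BJ)/def2-TZVP//B3LYP-D3(BJ)/def2-SVP raises the barrier, counted from the reactant at its lowest located minimum, by 4.5 kcal/mol, both in electronic energy in the gas phase.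

How high, then, is the saddle point at each level? The geometry's own level comes at the head of the list, and the calculation gives a barrier of 37.0 kcal/mol in electronic energy above the reactant at its lowest located minimum at B3LYP-D3(BJ)/def2-SVP in the gas phase. The single points, in the same order as the shifts, begin with a barrier of 41.0 kcal/mol in electronic energy above the reactant at its lowest located minimum at M06-2X/6-31G(d)//B3LYP-D3(BJ)/def2-SVP in the gas phase. Next stands a barrier of 39.3 kcal/mol in electronic energy above the reactant at its lowest located minimum at M06-2X/6-311+G(d,p)//B3LYP-D3(BJ)/def2-SVP in the gas phase. The series closes with a barrier of 41.5 kcal/mol in electronic energy above the reactant at its lowest located minimum at PBE0-D3(BJ)/def2-TZVP//B3LYP-D3(BJ)/def2-SVP in the gas phase.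

Now the two sides of the step, the bicyclic reactant against the furan and the alkyne, with the levels in the same order. The geometry's own level comes with a reaction energy in electronic energy between the separate, relaxed molecules of the two sides at B3LYP-D3(BJ)/def2-SVP in the gas phase that comes to 12.5 kcal/mol. The next entry is a reaction energy in electronic energy between the separate, relaxed molecules of the two sides at M06-2X/6-31G(d)//B3LYP-D3(BJ)/def2-SVP in the gas phase that comes to 15.5 kcal/mol. After it comes a reaction energy in electronic energy between the separate, relaxed molecules of the two sides at M06-2X/6-311+G(d,p)//B3LYP-D3(BJ)/def2-SVP in the gas phase that comes to 12.1 kcal/mol. The list ends with a reaction energy in electronic energy between the separate, relaxed molecules of the two sides at PBE0-D3(BJ)/def2-TZVP//B3LYP-D3(BJ)/def2-SVP in the gas phase that comes to 18.3 kcal/mol.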